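`CC(=O)[C:9]1=[CH:1][C@H:5](c2ccccc2)[S:6](=O)(=O)[CH2:2]1>>CC(=O)[C:9](/[CH:1]=[CH:5]/c1ccccc1)=[CH2:2].O=[S:6]=O`

`O=C[C:9]1=[CH:1][C@@H:5](c2ccccc2)[S:6](=O)(=O)[CH2:2]1>>O=C[C:9](/[CH:1]=[CH:5]/c1ccccc1)=[CH2:2].O=[S:6]=O`

Taken from left to right as drawn, the one reaction is a cheletropic loss of sulfur dioxide from a 3-sulfolene to a diene and so is the other.

The acetyl member carries an acetyl group on C9 where the formyl member carries a formyl group. On the left-hand side of each reaction stands one molecule, a five-membered ring of four carbon atoms and one sulfur atom. The ring runs C9, C1, C5, S6, C2 and back to C9; a double bond joins C9 and C1, a phenyl group stands on C5, S6 bears two oxygen atoms, and C2 is a methylene carbon. On the right-hand side stand two molecules: sulfur dioxide, which holds S6 and its two oxygen atoms, and an open-chain diene running from C2 through C9 and C1 to C5, with a methylene end at C2 and the phenyl group at the other end. Two bonds break in both reactions, C5-S6 and C2-S6. C5-C1 and C9-C2, single on the left-hand side, are double bonds on the right-hand side, and C1-C9 drops to a single bond. The changed group sits on C9 on both sides, directly on an atom whose bonds change: C9 belongs to both C1-C9 and C9-C2. On the left-hand side S6 lies two bonds from C9, through C2. On the right-hand side C9 is an inner carbon of the diene, and the group stands on it as a branch.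

A difference of 1.0 kcal/mol or less is too close to call; above that, the lower reaction energy is the more negative or less positive one; a reaction energy is, for both members, the difference between the separate, relaxed molecules of the two sides, left-hand side subtracted from right-hand side; the reaction energies compared come from the single level B3LYP-D3(BJ)/def2-SVP, for the gas phase; structures are not part of the comparison: reactants and products are those of B3LYP-D3(BJ)/def2-SVP, and so are the harmonic frequencies; the conditions behind a free energy are an ideal gas at 1 atm for each molecule, and 298.15 K; where one molecule becomes two, vibration is traded for the free motion of a further molecule, and the entropy so gained puts the reaction energy in free energy below the electronic one.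

In electronic energy the acetyl member shows a reaction energy of 6.7 kcal/mol, the formyl member one of 5.5 kcal/mol; the two differ by 1.2 kcal/mol, with the formyl member the lower.

Taken in free energy, the reaction energy is -9.5 kcal/mol in the acetyl member's case and -10.6 kcal/mol in the formyl member's; the formyl member's reaction energy is the lower of the two, by 1.1 kcal/mol.

The difference, the formyl member's reaction energy less the acetyl member's, is itself a reaction energy: that of a formal exchange, the formyl member's reaction run forwards and the acetyl member's run backwards.

On going from electronic energy to free energy the reaction energy of the acetyl member shifts by -16.2 kcal/mol, the one of the formyl member by -16.1 kcal/mol; the difference between the two changes by 0.1 kcal/mol, from -1.2 kcal/mol to -1.1 kcal/mol.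

Within the class (365 counted pairs from 285 reactions), a pair's difference changes by a median of 0.4 kcal/mol, against 16.4 kcal/mol for a reaction energy alone, both as sizes; in eight pairs out of ten the change is 0.8 kcal/mol or less; ranking is possible in electronic energy for 269 pairs: in free energy the ranking comes out the same in 248, opposite in none, too close to call in 21; this pair is part of that count.

On a further pair from this class, take the difference in free energy to be its value in electronic energy: within 0.8 kcal/mol of that value eight times out of ten; the ranking is kept in 248 of 269 ranked pairs; for a single reaction energy the median shift is 16.4 kcal/mol, two times the difference's 0.4 kcal/mol or more; the 0.8 kcal/mol reflects how the differences scatter, not how accurate the harmonic treatment is.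

This pair's own difference changes by 0.1 kcal/mol between the two settings, within the rule's 0.8 kcal/mol; and the formyl member keeps the lower reaction energy from electronic energy to free energy.

How often such an estimate holds was counted on some computed cases of the class; for further cases it may hold less often.

B3LYP-D3(BJ)/def2-SVP puts the electronic reaction energies too low: on the same geometries ωB97M-V/def2-TZVP gives +16.3 kcal/mol for the acetyl member and +15.5 kcal/mol for the formyl member.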